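In `C[C:1](=[CH2:9])[C:2](C)=[O:6].C1[CH:8]=[CH:3]1>>C[C:1]1=[C:2](C)[O:6][C@@H:3]2C[C@@H:8]2[CH2:9]1`, what does it take to make C9-C8 and O6-C3, and which other bonds have to change?

As drawn, from left to right, this step is a hetero-Diels-Alder reaction of a heterodiene with an alkene.

Two bonds have to be made: C9-C8 and O6-C3. No bond breaks outright; each of the other changes is one of bond order. C8-C3, the double bond of the alkene, drops to a single bond. C9-C1 drops to a single bond, and C2-O6 drops to a single bond, while C1-C2, a single bond in the reactant, rises to a double bond.

Now the molecules. `[CH2:9]=[C:1](C)[C:2](C)=[O:6]` is an open-chain enone. C9 is its methylene end, double-bonded to C1; C1 carries a methyl group and is joined to C2; C2 is the ketone carbon, carries the second methyl group and has O6 as its oxygen. The four atoms C9, C1, C2 and O6 make up the heterodiene. `[CH:3]1=[CH:8]C1` is cyclopropene: C3 and C8 are its two alkene carbons, each bearing one hydrogen, and both are joined to the methylene carbon that completes its ring. The methylene end C9 bonds to C8, and the oxygen O6 bonds to C3. At the saddle point the six reacting atoms form a ring, and the transition state is endo.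

The product holds a new six-membered ring with one oxygen in it, and this ring shares C8-C3 with the three-membered ring. C3 now bears O6, C8 bears C9, and the two methyl groups stand on the new double bond C1-C2.

Gas phase, electronic energies, barriers from the separated molecules; the geometries come from B3LYP-D3(BJ)/def2-SVP. Between B3LYP-D3(BJ)/def2-SVP and ωB97M-V/def2-TZVP this step's barrier moves by +6.8 kcal/mol: from 8.1 kcal/mol to 14.9 kcal/mol. The 153 steps of its class computed alike show +7.1 kcal/mol in the median for that change, eight of ten between +6.2 kcal/mol and +8.0 kcal/mol: this step lies inside that span. For a next step of this class computed alike: add the class's median to the barrier at B3LYP-D3(BJ)/def2-SVP and allow for 0.9 kcal/mol: so near the sum came to the barrier at ωB97M-V/def2-TZVP in eight of ten or more of these steps. On this step itself 8.1 kcal/mol with the median added gives 15.2 kcal/mol, 0.3 kcal/mol from the 14.9 kcal/mol at ωB97M-V/def2-TZVP: within that allowance.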